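Question: along what path does the reaction `C[C@H]1[O:9][CH2:8][C@H:7]2[CH2:4][C@@H:5]12>>C[C@@H]([OH:9])/[CH:5]=[CH:4]\[CH:7]=[CH2:8]` run, and how high is its barrier?

Answer: C4 is the methylene carbon of a three-membered ring closed by C5 and C7, and it carries H4. O9 sits in a five-membered ring with C8, C7, C5 and the carbon that bears the methyl group. That methyl-bearing carbon is bonded to both O9 and C5, and the bond C7-C5 is shared by the two rings. Reading the two sides of the arrow, O9-H4 forms, while C4-H4, C7-C5 and O9-C8 break. C4-C5 rises to a double bond, and C8-C7 rises to a double bond as well. H4 thus passes from C4 to O9.

From the structures alone, one would expect all of this to happen in one cyclic transition state, with a single descent and no intermediate. The forecaster reasoned that forming a conjugated diene and an alcohol should make the step strongly downhill, so the transition state should not be very late. The forecaster argued that three bonds loosening at once should keep it from being early, and it concluded that the transition state would be central. The forecaster reasoned that a carbon-oxygen bond could not loosen much without charge building on oxygen, so oxygen would need the incoming hydrogen first. C4-H4 was therefore expected to change before O9-C8. The forecaster judged that stretching three bonds would cost energy, and that opening the three-membered ring would take back part of that cost.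

Now the calculation. Unless something else is named, an energy here is an electronic energy at B3LYP-D3(BJ)/def2-SVP in the gas phase, and a barrier is counted from the minimum at the reactant end of the path. The bond orders are of Wiberg's kind, in the IAO basis.

The atoms to watch are H4, C4, O9 and C8. 26% into the stretch of the path in which the bonds change, the electronic energy at B3LYP-D3(BJ)/def2-SVP in the gas phase stands at 90.1 kcal/mol above the minimum at the reactant end of the path; O9-H4 is 1.15 Å long (bond order 0.49), C4-H4 is 1.68 Å long (0.38), C7-C5 is 1.55 Å long (0.86), O9-C8 is 1.90 Å long (0.61).

Where does the transition state lie? The transition state lies at 41% of the stretch of the path in which the bonds change. The blind forecast that the transition state would be central does not hold: judged by how far the bond changes have come at the transition state, 63% on average (under 40% early, over 60% late), the transition state is late; the per cent of the stretch says where it lies on the way, which is another measure.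

How high is the saddle point? The calculation gives a 99.0 kcal/mol barrier in electronic energy above the minimum at the reactant end of the path at ωB97M-V/def2-TZVP//B3LYP-D3(BJ)/def2-SVP in the gas phase. The path itself carries a 94.9 kcal/mol barrier in electronic energy above the minimum at the reactant end of the path at B3LYP-D3(BJ)/def2-SVP in the gas phase. The blind forecast of 47.0 kcal/mol for the barrier in electronic energy above the minimum at the reactant end of the path at B3LYP-D3(BJ)/def2-SVP in the gas phase was 47.9 kcal/mol too low.

Do C4-H4 and O9-H4 change in turn or in the same motion? Along the path C4-H4 and O9-H4 change together. Turning to sequence, the blind forecast that C4-H4 would change before O9-C8 along the path has the numbers leaning in its favour: they put C4-H4 ahead, though not by enough on every measure for a firm call. And C7-C5? Along the path O9-C8 changes before C7-C5. The blind forecast that the path would run in one stage holds: the path runs in one stage.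

C7-C5 is the bond to look at next. 100% into the stretch of the path in which the bonds change, the electronic energy at B3LYP-D3(BJ)/def2-SVP in the gas phase stands at 67.9 kcal/mol above the minimum at the reactant end of the path; O9-H4 is 0.98 Å long (bond order 0.84), C4-H4 is 2.41 Å long (0.02), C7-C5 is 2.06 Å long (0.14), O9-C8 is 2.54 Å long (0.02). The point at 100% of that stretch is not the path's end: its energy stands 60.8 kcal/mol above the minimum at the product end of the path. Between the two ends the calculation finds a 7.1 kcal/mol reaction energy in electronic energy between the minima at the two ends of the path at B3LYP-D3(BJ)/def2-SVP in the gas phase. The blind forecast that the step would be strongly downhill does not hold at this level, where the step is uphill.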